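In `C/[CH:1]=[CH:5]\N` the double bond C5-C1 carries an amino group on C5 and a methyl group on C1. In `O=[CH:4][NH:8]O` the formyl carbon C4 is bonded to a carbonyl oxygen, one hydrogen and the nitrogen N8, and N8 in turn bears a hydroxyl group and one hydrogen. The product `C[CH:1]([CH:5](N)[CH:4]=O)[NH:8]O` keeps all of these groups, but the formyl carbon now sits on C5 and the hydroxyamino nitrogen on C1. Reading the two sides against each other gives the bond changes. C5-C4 forms and C1-N8 forms. N8-C4 breaks, and C5-C1 drops to a single bond. The amide bond has thus been opened and its two ends added across the alkene carbons, formyl next to the amino group and nitrogen next to the methyl group. At the saddle point the reacting atoms C1, C5, C4 and N8 form a ring of four atoms. How high does such a saddle point lie above the two free molecules, and how far does the answer differ from one level of theory to another? For what comes next, the level is B3LYP-D3(BJ)/def2-SVP in the gas phase and the energies are given in electronic energy, unless something else is named; a barrier is counted from the separated molecules. The saddle point and the minima on both sides were optimised at that level, and every other level is a single point on those geometries. The calculation finds that on the geometries optimised at B3LYP-D3(BJ)/def2-SVP, the saddle point's and those of the minima on both sides, the barrier in electronic energy above the separated molecules in the gas phase comes to 42.1 kcal/mol at B3LYP-D3(BJ)/def2-SVP, 49.0 kcal/mol at B3LYP/def2-SVP and 46.0 kcal/mol at ωB97M-V/def2-TZVP. Two of these levels are told apart by the dispersion term alone: at B3LYP-D3(BJ)/def2-SVP, in electronic energy, the D3(BJ) dispersion term lowers the barrier, counted from the separated molecules, by 6.8 kcal/mol. For the remaining level, set against B3LYP-D3(BJ)/def2-SVP, ωB97M-V/def2-TZVP//B3LYP-D3(BJ)/def2-SVP raises the barrier, counted from the separated molecules, by 3.9 kcal/mol, both in electronic energy in the gas phase.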